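`C[CH2:9][OH:5].CC(C)(Cl)[CH:6]=[O:3]>>C[CH:9]=[O:5].CC(C)(Cl)[CH2:6][OH:3]`

`C[CH2:9][OH:5].COC(C)(C)[CH:6]=[O:3]>>C[CH:9]=[O:5].COC(C)(C)[CH2:6][OH:3]`

The pair shown is made of two reactions of a single class: from left to right as drawn, an uncatalysed transfer of two hydrogens from an alcohol to a carbonyl group each time.

Ethanol stands on the left-hand side of both reactions and acetaldehyde on the right-hand side, and the reacting atoms carry the same labels in each. Beside the ethanol on the left is an aldehyde, with C6 and O3 as its carbonyl carbon and oxygen. Beside the acetaldehyde on the right is a primary alcohol with that aldehyde's carbon skeleton. Reading across the arrow, the right-hand side has two bonds that the left-hand side lacks, H9-C6 and H5-O3. Two bonds of the left-hand side are gone, H9-C9 and O5-H5. C9-O5 rises to a double bond, and C6-O3 drops to a single bond. The one group changed is on the carbon next to C6: a chlorine atom in the chloro member, a methoxy group in the methoxy member. It stands on that carbon on both sides of the arrow, on no atom whose bonds change. The chlorine atom, or the methoxy group's oxygen, is two bonds from C6 and three from O3. On the left-hand side, the ethanol holds H9, H5, C9 and O5 as a separate molecule. On the right-hand side, H9 and H5 are in the molecule that carries the group.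

Reactants and products keep the structures optimised at B3LYP-D3(BJ)/def2-SVP, at whichever level their energy is computed; two reaction energies within 1.0 kcal/mol of each other are too close to call; otherwise the more negative one is named as the lower; neither the kind of energy nor the medium changes: each number is an electronic reaction energy in the gas phase; for both members the reaction energy is taken between the separate, relaxed molecules of the two sides, right-hand side less left-hand side.

The chloro member's reaction energy at B3LYP-D3(BJ)/def2-SVP amounts to -4.9 kcal/mol, the methoxy member's to -4.2 kcal/mol; with a difference of 0.7 kcal/mol no lower member is named.

At B3LYP-D3(BJ)/def2-TZVP the chloro member shows a reaction energy of -4.0 kcal/mol, the methoxy member one of -2.9 kcal/mol: the chloro member is lower in reaction energy by 1.1 kcal/mol.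

On paper, the methoxy member's reaction forwards and the chloro member's backwards add up to an exchange, whose energy is the methoxy member's reaction energy less the chloro member's.

From B3LYP-D3(BJ)/def2-SVP to B3LYP-D3(BJ)/def2-TZVP, +0.9 kcal/mol is the shift of the chloro member's reaction energy and +1.3 kcal/mol that of the methoxy member's; that takes the difference from +0.7 kcal/mol to +1.1 kcal/mol: a change of 0.4 kcal/mol.

For this class the count runs over 249 pairs, which draw on 225 reactions: by size, reaction energies shift by 1.0 kcal/mol in the median and differences change by 0.4 kcal/mol; eight in ten differences change by no more than 0.8 kcal/mol; ranking is possible at B3LYP-D3(BJ)/def2-SVP for 157 pairs: at B3LYP-D3(BJ)/def2-TZVP the ranking comes out the same in 146, opposite in none, too close to call in 11; this pair was itself counted.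

If a further pair from the class is to be judged, the difference at B3LYP-D3(BJ)/def2-TZVP can be put equal to the one at B3LYP-D3(BJ)/def2-SVP, a rule that is off by 0.8 kcal/mol or less eight times out of ten; of the 157 ranked pairs the ranking survives in 146; single reaction energies are shifted at least twice as much, 1.0 kcal/mol against 0.4 kcal/mol in the median; what is measured is the change of level, not the error of either level.

This pair: a change of 0.4 kcal/mol in the difference, within the 0.8 kcal/mol that covers eight pairs in ten; no ranking can be given at B3LYP-D3(BJ)/def2-SVP; at B3LYP-D3(BJ)/def2-TZVP the chloro member is the lower.

How often such an estimate holds was counted on some computed cases of the class; for further cases it may hold less often.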